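In `C[S@:4](=[O:9])[CH2:1][CH2:8]c1ccc(OC(F)(F)F)cc1` the sulfoxide sulfur S4, with its oxygen O9 and a methyl group, sits on the methylene carbon C1, and the neighbouring carbon C8 bears an aryl ring with a trifluoromethoxy group para to the chain. The reaction as drawn is `C[S@:4](=[O:9])[CH2:1][CH2:8]c1ccc(OC(F)(F)F)cc1>>C[S:4][OH:9].FC(F)(F)Oc1ccc([CH:8]=[CH2:1])cc1`. The step drawn here, read from left to right, is a sulfoxide syn elimination. On the left stands one molecule, a sulfoxide whose sulfur S4 is drawn as a stereocentre. On the right stand two molecules. One is `C[S:4][OH:9]`, methanesulfenic acid, which holds S4 and O9. The other is `[CH2:1]=[CH:8]c1ccc(OC(F)(F)F)cc1`, an aryl alkene whose vinyl group is made up of C8 and C1. One bond is new on the product side: H8-O9, which joins the hydrogen H8 to the oxygen. Two bonds are gone: H8-C8, between that hydrogen and the carbon bearing the aryl ring, and C1-S4, which tied the sulfur to the chain. C8-C1, a single bond on the left, rises to a double bond on the right. In the reactant the atoms O9, S4, C1, C8 and H8 form one connected chain of five atoms, and the new bond links its two ends. The sulfur-oxygen link is drawn double in the reactant and single in the sulfur product, where S4 is no longer drawn as a stereocentre. C8 bears two hydrogens on the left, H8 among them, and one on the right. A single level serves throughout, B3LYP-D3(BJ)/def2-SVP in the gas phase, for geometries and harmonic frequencies too; in this class one molecule becomes two; the two reaction energies told here are taken between the separate, relaxed molecules of the two sides, as the product side's energy less the reactant side's. This step's reaction energy: 10.9 kcal/mol in electronic energy, 8.1 kcal/mol with zero-point energy; the correction is -2.8 kcal/mol. The correction is a change in zero-point energy, the energy that every vibration keeps even at absolute zero: two molecules made from one have fewer vibrations together than the one had. For the 8,144 computed steps of whatever class in which one molecule becomes two, the largest with 24 non-hydrogen atoms, the median correction is -3.8 kcal/mol, four in five from -5.0 kcal/mol to -2.4 kcal/mol; so a step of no known class is estimated by its electronic reaction energy less 3.8 kcal/mol, with 1.4 kcal/mol as the margin. Counting this class alone, 93 steps give a median correction of -2.9 kcal/mol, four in five between -3.2 kcal/mol and -2.5 kcal/mol; this step's own correction lies inside that range. To estimate the reaction energy with zero-point energy of a further step of this class, take 2.9 kcal/mol off its electronic reaction energy and allow 0.4 kcal/mol, that range's farthest reach from its median; the margins told here describe the correction's spread, not the reaction energy's accuracy. Worked on this step, the rule by the count of molecules gives 7.1 kcal/mol; computed: 8.1 kcal/mol; 1.0 kcal/mol apart, inside the count's margin of 1.4 kcal/mol. Worked with the class's median, 10.9 kcal/mol less 2.9 kcal/mol comes to 8.0 kcal/mol, 0.1 kcal/mol from the computed 8.1 kcal/mol, inside the class's margin of 0.4 kcal/mol; of the two the class's rule lands nearer. A basis as small as def2-SVP describes oxidised sulfur poorly. B3LYP-D3(BJ)/def2-SVP puts this step's electronic reaction energy too low: on the same geometries ωB97M-V/def2-TZVP gives +18.1 kcal/mol.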